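In the reaction `[H]/N=[C:8](\N)[NH:4][C:2](=O)[NH2:1]>>N=[C:8](N)[NH2:1].O=[C:2]=[NH:4]` a carbamoyl guanidine as drawn, a urea carbonyl joined through an amine nitrogen to an amidine carbon, gives guanidine and isocyanic acid. One bond forms, C8-N1, and two break, N4-C8 and C2-N1; the reacting atoms form a ring of four atoms at the transition state. In the calculation the product end of the path is one complex in which the product molecules lie side by side.

In e, and in the order reactant end of the path, transition state, product end, the labelled atoms bear these IAO charges, at B3LYP-D3(BJ)/def2-SVP: C8 0.35, 0.41, 0.35; N4 -0.35, -0.45, -0.49; C2 0.50, 0.49, 0.52; N1 -0.52, -0.35, -0.53. N1 is the terminal amino nitrogen of the urea part, bonded to the carbonyl carbon C2 in the reactant and to the amidine carbon C8 in guanidine; N1 is more positive at the transition state than at either end of the path: by 0.17 e than at the reactant end, by 0.18 e than at the product end. N4 is the bridging nitrogen between the carbonyl carbon and the amidine carbon, and it stays with the carbonyl carbon in isocyanic acid; on the way to the transition state N4 has become more negative by 0.10 e: the largest such shift among the labelled atoms.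

Again reactant end, transition state, product end of the path: the Wiberg orders (IAO basis, at B3LYP-D3(BJ)/def2-SVP) of the bonds that change: C8-N1 0.00, 0.60, 1.09; N4-C8 1.07, 0.58, 0.00; C2-N1 1.16, 0.81, 0.01; N4-C2 1.08, 1.36, 1.96. The amino group changes its carbon partner from C2 to C8 within the ring, and among the bonds that form or break the one furthest along at the transition state is C8-N1, which forms, at 55% of its change in bond order; the one least far along is C2-N1, which breaks, at 30%. Over the bonds that form or break (C8-N1, N4-C8 and C2-N1), and not over those that only change their order, the synchronicity at the transition state comes to 0.84; at 1 all of them would have gone through the same share of their change in bond order. Added up over the changing bonds that end at one atom, the Wiberg orders at the reactant end of the path, at the transition state and at the product end come to: N1 (C8-N1 and C2-N1): 1.16, 1.41, 1.10, highest at the transition state; N4 (N4-C8 and N4-C2): 2.15, 1.94, 1.96, at the transition state neither lowest nor highest by as much as 0.10. Of every 100 labelled nitrogen and oxygen atoms, in the steps computed for this set as this one was, that have two or more changing bonds and are more positive at the transition state than at either end of the path, the sum of these bonds' orders is highest at the transition state, by 0.10 or more against both ends, in 97, neither highest nor lowest by that much in 2, and lowest in 1; N1 is one of the 97 with the highest sum at the transition state. For this transfer of the amino group across the ring of four atoms the computed path shows a 64.5 kcal/mol barrier in electronic energy above the minimum at the reactant end of the path at ωB97M-V/def2-TZVP//B3LYP-D3(BJ)/def2-SVP in the gas phase.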